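Which bonds have to be made and which broken in `C=CC[N+:5](=[CH2:3])[O-:6].C/[CH:9]=[CH:2]/C=O>>C=CC[N:5]1[CH2:3][C@H:2](C=O)[C@@H:9](C)[O:6]1`? Two bonds form: C3-C2 joins the methylene carbon of the nitrone to one alkene carbon of the aldehyde, and O6-C9 joins the nitrone oxygen to the other alkene carbon. No bond breaks outright. C3-N5 drops to a single bond, and C2-C9 drops to a single bond. N5-O6 is drawn as a single bond on both sides, though N5 carries a formal plus charge and O6 a formal minus charge in the nitrone, and the product as drawn has neither.

Which substituent ends up where? C2 carries the formyl group and C9 carries the methyl group, and the double bond between them is drawn trans. C3 bonds to C2, so the carbon with the formyl group ends up next to C3 in the product. O6 bonds to C9, so the carbon with the methyl group ends up next to O6. C2 and C9 are both stereocentres in the product as drawn.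

What does the product look like? N5, C3, C2, C9 and O6 make up a ring of five atoms, an isoxazolidine. The allyl group stays on N5, and neither new bond touches its carbon-carbon double bond. The formyl group stays whole on C2.

What shape do the reacting atoms take on the way there? At the saddle point N5, C3, C2, C9 and O6 form a ring of five atoms, and the calculation describes the arrangement as endo, with the formyl group's carbonyl s-cis to the reacting C2-C9 double bond. All of these changes belong to one step, through that one saddle point.

No structure was relaxed in a solvent: each number there rests on single points at the gas-phase geometries and is set against the gas phase; energies are electronic, at B3LYP-D3(BJ)/def2-SVP, the barrier counted from the complex of the two partners; 0.5 kcal/mol or less counts as about the same. The calculation gives this step a barrier of 9.9 kcal/mol in the gas phase.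

In the conductor-like model acetonitrile raises the barrier by 0.3 kcal/mol and toluene raises it by 0.2 kcal/mol: both count as about the same as in the gas phase. In SMD acetonitrile leaves the barrier unchanged to the tenth of a kcal/mol and toluene raises it by 0.1 kcal/mol: both count as about the same as in the gas phase. For each solvent the two continuum models, the conductor-like one and SMD, give barriers within 0.5 kcal/mol of each other.

The charges are IAO charges. The labelled atoms are N5, C3 and O6 of the nitrone and C2 and C9 of the aldehyde, and at them C3-C2 and O6-C9 form, C3-N5 drops to a single bond, C2-C9 drops to a single bond, and N5-O6 stays drawn as a single bond. Signs aside, the labelled atoms bear 0.30 e less charge at the transition state than at the reactant end of the path. Take 100 steps computed alike whose labelled atoms bear over 0.10 e less charge, signs aside, at the transition state: acetonitrile in the conductor-like model lowers the barrier in 31 of them, leaves it about the same in 36 and raises it in 33; this step is among the 36 with about the same barrier; in SMD acetonitrile leaves this step's barrier about the same.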